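Exam question: what do the two molecules in `[CH2:3]=[N+:6]=[N-:2].CCN(C)[C:1]#[N:9]>>CCN(C)[C:1]1=[N:9][N:2]=[N:6][CH2:3]1` become, and how does this step stand within its class?

At C1 of the nitrile `CCN(C)[C:1]#[N:9]` sits an amine nitrogen bearing an ethyl and a methyl group, and N9 beside it carries no substituent; in the diazo compound `[CH2:3]=[N+:6]=[N-:2]`, C3 is a methylene end bonded to N6, and N2 is the terminal nitrogen. As drawn, from left to right, this step is a 1,3-dipolar cycloaddition of a diazo compound to a nitrile.

Both molecules end up in one product, `CCN(C)[C:1]1=[N:9][N:2]=[N:6][CH2:3]1`, which holds a ring of five atoms: two carbons and three nitrogens. N6 bears a positive and N2 a negative formal charge in the diazo compound; the product is drawn uncharged. New on the product side are two bonds: C3-C1 forms between the methylene end and the cyano carbon, and N2-N9 forms between the terminal nitrogens. C3-N6 drops to a single bond. C1-N9, triple in the nitrile, stands as a double bond in the product.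

Each reaction energy is taken between the separate, relaxed molecules of the two sides; electronic energies in the gas phase are used throughout; the geometries come from B3LYP-D3(BJ)/def2-SVP and stay the same at both levels. From B3LYP/def2-SVP to B3LYP-D3(BJ)/def2-SVP this step's reaction energy goes from -19.4 kcal/mol to -24.5 kcal/mol, a shift of -5.1 kcal/mol. Among the 63 steps counted for this class, the median shift is -6.5 kcal/mol, with eight of ten between -8.5 kcal/mol and -5.0 kcal/mol; this step is among those counted and lies inside that span. On a further step of the class, take 6.5 kcal/mol off the value at B3LYP/def2-SVP, and the result estimates that step's reaction energy at B3LYP-D3(BJ)/def2-SVP, usually to within 2.0 kcal/mol (how far that span reaches from its median); such a margin covers the move from one level to the other and says nothing of the error left at the second. For this step the rule yields -19.4 kcal/mol less 6.5 kcal/mol, that is -25.9 kcal/mol; at B3LYP-D3(BJ)/def2-SVP the calculation gives -24.5 kcal/mol, a gap of 1.4 kcal/mol, inside the margin.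

How often such an estimate holds was counted on some computed cases of the class; for further cases it may hold less often.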